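The question is which bonds between the labelled atoms change in the step `N#C[C:5]1=[C:7](C#N)[C@@:4]2(c3ccncc3)[CH:8]=[CH:10][C@@H:9]1[CH2:6][CH2:2]2>>N#C[c:5]1[c:7](C#N)[c:4](-c2ccncc2)[cH:8][cH:10][cH:9]1.[CH2:6]=[CH2:2]`, and what barrier the calculation gives for that change. A cyano group sits on C5 and another cyano group on C7, and these two carbons share a double bond as drawn. C4, bonded to C7, carries a pyridine ring, joined through the ring carbon para to its nitrogen. C9, bonded to C5, carries one hydrogen. C8 and C10 each carry one hydrogen, and C2 and C6 are methylene carbons. The step drawn here, read from left to right, is a retro-Diels-Alder loss of an alkene from a bicyclooctadiene to an arene. The reactant has C4 and C9 as its bridgeheads, and both are stereocentres as drawn. Three two-carbon links run between these bridgeheads: C7 and C5, C8 and C10, C2 and C6. Each pair of links closes a six-membered ring with the bridgeheads, which gives three such rings. C7-C5 and C10-C8 are drawn double, and C2-C6 is drawn single. Two bonds break in this step: C4-C2 and C9-C6. C6-C2 rises to a double bond, and the two methylene carbons leave as ethene, `C=C`. C4-C7, C4-C8, C5-C9 and C9-C10, all drawn single in the reactant, gain double-bond character. C7-C5 and C10-C8 become bonds of the new ring. The arene `N#C[c:5]1[cH:9][cH:10][cH:8][c:4](-c2ccncc2)[c:7]1C#N` holds a new benzene ring made of the six carbons that remain, and in it the pyridine ring on C4 stands next to the cyano group on C7, with the other cyano group on C5 beyond that. Gas phase, electronic energies, barriers from the reactant at its lowest located minimum; the geometries come from B3LYP-D3(BJ)/def2-SVP. -1.0 kcal/mol: by so much this step's barrier moves from B3LYP/def2-SVP, 29.4 kcal/mol, to B3LYP-D3(BJ)/def2-SVP, 28.4 kcal/mol. Among the 112 steps of its class computed alike the median move is -1.1 kcal/mol; between -1.5 kcal/mol and -0.8 kcal/mol lie eight of ten: this step lies inside that span. Add the class's median to a barrier at B3LYP/def2-SVP: in eight of ten or more of these steps the sum lay within 0.4 kcal/mol of the barrier at B3LYP-D3(BJ)/def2-SVP; on a next step of the class allow for as much. This step's own sum, 28.3 kcal/mol, misses its barrier at B3LYP-D3(BJ)/def2-SVP by 0.1 kcal/mol: within the allowance; without the median added the miss is 1.0 kcal/mol; this step is one of the 112 steps counted.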